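The forecaster thought of one carbon-carbon bond on seeing these structures: `c1(cc2c(c(oc2cc1)C)/[CH:9]=[N:5]\c1ccc(F)cc1)OC.[OH:7][C:6](=O)[C@H]1[N:4](CCC1)[C:10]1CCOC[CH:11]=1>>[C:10]1(=[N+:4]2/[C@@H](CCC2)[C:6]([O-:7])=O)/[C@H:11](COCC1)[C@H:9]([NH:5]c1ccc(cc1)F)c1c(oc2c1cc(OC)cc2)C`. In kind, the step is an addition of a proline enamine to an imine. What can be read off the drawing alone? In the substrate C9 and N5 share a double bond. In the pyranone proline enamine C10 and C11 share a ring double bond, N4 sits on C10, and H7 sits on O7 of the acid group. C9-C11 and N5-H7 form, and H7-O7 breaks. In the product N4 bears a formal positive charge and O7 a formal negative one.

What did the forecaster make of this? It reasoned that C11 would attack C9 while the acid of the same proline unit delivered H7 to N5. The forecaster pictured a single cyclic transition state. It argued that the benzofuran ring would stabilise the imine by conjugation. The forecaster thought the pyran oxygen would slightly weaken C11 as a nucleophile. It concluded that these factors would rule out a very low barrier. The forecaster reasoned that internal acid activation would need no separate charge separation. It assumed that the tight cyclic arrangement would freeze some soft modes and add a little to the electronic part. For the gas phase, the forecaster reasoned that the proton would have to move as C9-C11 formed, to relieve the separating charge. It expected H7 to be roughly shared between O7 and N5, with H7-O7 clearly stretched. The forecaster expected C9-C11 to be fairly advanced but long.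

What has to be known next is how high the step stands, and on what footing.
The structures and energies stem from a neural network potential, OrbMol v2. One convention applies from here on: barriers count from the complex of both partners, as gas-phase free energy (low modes after Grimme, at 298 K and 1 atm). So how high is it? The calculation yields a 21.0 kcal/mol barrier. The blind guess of 14.0 kcal/mol for the barrier was 7.0 kcal/mol too low. And the balance of the step? Here the computed figure is a reaction energy of 4.2 kcal/mol from start to end of the path. The barrier counts from a single conformer and arrangement of the partners, and a lower one is not ruled out.

The geometry comes next, and one definition is needed for it: bond orders are of Wiberg's kind, by GFN2-xTB. What does the new carbon-carbon link look like? The optimised structures show C9-C11 at 1.57 Å at the product end. Beside it stands C9-C11 measuring 2.15 Å in the transition structure. On this length, the forecast of 2.05 Å for C9-C11 ended up 0.10 Å too short. Its strength at the transition state appears as C9-C11 with a bond order of 0.38.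

What of the enamine unit? Its two links at C10 come out as C10-C11 with a bond order of 1.35, beside N4-C10 with a bond order of 1.39. The imine link shows C9-N5 with a bond order of 1.33, and the acid group shows O7-C6 with a bond order of 1.50.

That leaves the proton: which atom holds it at the saddle point? The orders give N5-H7 with a bond order of 0.86, beside H7-O7 with a bond order of 0.04. The distances have to be checked as well. The computation gives an N5-H7 length of 1.03 Å at the transition state, and the product shows an N5-H7 separation of 1.01 Å in the path's last minimum. For the bond that breaks, the reactant shows H7-O7 measuring 0.99 Å at the reactant end. The saddle point shows H7-O7 of length 1.87 Å at the transition state, and the forecast of 1.20 Å for H7-O7 ended up 0.67 Å too short. The potential was trained to match ωB97M-V/def2-TZVPD. The energy of the saddle point was lowered by three tenths of a kcal/mol, a shift fitted to DFT on similar steps.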